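Student: Which bonds change in `C1CC1[CH2:4][CH2:7][O:3][CH:1]=[O:2]>>[OH:2][CH:1]=[O:3].C1CC1[CH:4]=[CH2:7]`, and what is each molecule on the two sides?

Tutor: H4-O2 has to be made, and H4-C4 and C7-O3 have to be broken. The step drawn here, read from left to right, is an ester pyrolysis (syn elimination of an acid from a carboxylic or carbonic ester). The reactant `[O:2]=[CH:1][O:3][CH2:7][CH2:4]C1CC1` is a formate ester: C1 is the formyl carbon and carries one hydrogen, O2 is its carbonyl oxygen, and O3 is the ester oxygen joined to C7. C7 carries two hydrogens and is bonded to C4. C4 carries two hydrogens, H4 among them, and a cyclopropyl ring. On the product side stand formic acid `[O:3]=[CH:1][OH:2]`, with the former H4 on its hydroxyl oxygen O2 and with O3 as its carbonyl oxygen, and vinylcyclopropane `[CH2:7]=[CH:4]C1CC1`, with C7 as its methylene end. C4-C7 rises to a double bond, O3-C1 rises to a double bond, and C1-O2 drops to a single bond. At the transition state, H4, C4, C7, O3, C1 and O2 form a ring of six atoms.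

One set of geometries, optimised at B3LYP-D3(BJ)/def2-SVP, serves both levels; by reaction energy is meant the difference between the separate, relaxed molecules of the two sides; the energies are electronic, in the gas phase. For this step the calculation gives a reaction energy of 19.4 kcal/mol at B3LYP-D3(BJ)/def2-SVP and of 16.8 kcal/mol at ωB97M-V/def2-TZVP; that is a shift of -2.6 kcal/mol. In this class, with 220 steps counted, the median shift is -2.0 kcal/mol, with eight of ten between -3.3 kcal/mol and -0.9 kcal/mol; this step, one of those counted, lies inside that span. For a further step of this class, the reaction energy at ωB97M-V/def2-TZVP is estimated as the one at B3LYP-D3(BJ)/def2-SVP less 2.0 kcal/mol; 1.3 kcal/mol is the margin, that span's farthest reach from its median; it is the shift's spread that the margin measures: how near either level comes to the true value is another matter. Worked on this step, 19.4 kcal/mol less 2.0 kcal/mol makes 17.4 kcal/mol; at ωB97M-V/def2-TZVP the calculation gives 16.8 kcal/mol; the two values lie 0.6 kcal/mol apart, inside the margin.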